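Question: what barrier does each of the four paths joining this diene and this dienophile have, and how do their transition states differ?

The diene `C1CC1/[CH:4]=[CH:2]/[CH:7]=[CH2:9]` carries a cyclopropyl group on its terminus C4, which is double-bonded to C2. Its other terminus, C9, is a bare methylene end, double-bonded to C7. The dienophile `O=C[C:5](Cl)=[CH2:6]` carries both a chlorine and a formyl group on C5, while C6 is a plain methylene end. Two new bonds must form, and a six-membered ring closes. The termini can pair in two ways. On the ortho paths C9-C6 and C4-C5 form, as drawn in `C1CC1/[CH:4]=[CH:2]/[CH:7]=[CH2:9].O=C[C:5](Cl)=[CH2:6]>>O=C[C@@:5]1(Cl)[C@H:4](C2CC2)[CH:2]=[CH:7][CH2:9][CH2:6]1`. On the meta paths C9-C5 and C4-C6 form, as drawn in `C1CC1/[CH:4]=[CH:2]/[CH:7]=[CH2:9].O=C[C:5](Cl)=[CH2:6]>>O=C[C@@:5]1(Cl)[CH2:9][CH:7]=[CH:2][C@@H:4](C2CC2)[CH2:6]1`. With either pairing, C2-C4, C9-C7 and C5-C6 each drop to a single bond, and C7-C2 rises to a double bond. Each pairing also comes in two arrangements, named by the formyl group: endo when it points towards the two inner carbons of the diene, exo when it points away from them. The four paths are therefore exo ortho, endo meta, endo ortho and exo meta.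

From the structures alone, the forecaster reasoned that the cyclopropyl group would donate electron density and place the largest frontier coefficient on C9. It reasoned that the aldehyde and the chlorine would withdraw density from C5 and leave the largest accepting coefficient on C6. The forecaster expected that C9 would pair best with C6, with C4 bonding to C5. The forecaster expected that both ortho paths would have barriers below those of both meta paths. It reasoned that endo would come below exo within each pairing, with the aldehyde able to interact with C2 and C7.

For the energies, the setting, unless another is named: electronic energy, ωB97M-V/def2-TZVP//B3LYP-D3(BJ)/def2-SVP, the gas phase, with a barrier measured from the separated molecules. The blind forecast that the barriers would rise in the order the endo ortho path, the exo ortho path, the endo meta path and the exo meta path holds as far as the calculation tells them apart: in rising order of the barrier in electronic energy above the separated molecules at ωB97M-V/def2-TZVP//B3LYP-D3(BJ)/def2-SVP in the gas phase: the endo ortho path, 13.3 kcal/mol; the exo ortho path, 14.4 kcal/mol; the endo meta path, 15.6 kcal/mol, and the exo meta path, 16.3 kcal/mol, about the same.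

Within the ortho pair, the endo ortho path is favoured over the exo ortho path, of the paths computed. The gap between these two is plain: the barrier in electronic energy above the separated molecules at ωB97M-V/def2-TZVP//B3LYP-D3(BJ)/def2-SVP in the gas phase of the endo ortho path lies 1.1 kcal/mol below that of the exo ortho path. Turning to the meta pairing, the barrier in electronic energy above the separated molecules at ωB97M-V/def2-TZVP//B3LYP-D3(BJ)/def2-SVP in the gas phase of the endo ortho path lies 2.3 kcal/mol below that of the endo meta path. The remaining comparison is with the exo meta path: the barrier in electronic energy above the separated molecules at ωB97M-V/def2-TZVP//B3LYP-D3(BJ)/def2-SVP in the gas phase of the endo ortho path lies 3.0 kcal/mol below that of the exo meta path.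

Next, the transition states themselves, where the charges are IAO charges and the bond orders are of Wiberg's kind, in the IAO basis, at B3LYP-D3(BJ)/def2-SVP. The transition state is early in all four paths. Each path can now be followed through its two forming bonds. C9-C6 stands at 49% of its change in bond order at the transition state of the endo ortho path, and C4-C5 stands at 14% of its change in bond order. C9-C6 stands at 50% of its change in bond order at the transition state of the exo ortho path, and C4-C5 stands at 13% of its change in bond order. The meta paths pair the atoms the other way. C4-C6 stands at 48% of its change in bond order at the transition state of the endo meta path, and C9-C5 stands at 24% of its change in bond order. C4-C6 stands at 47% of its change in bond order at the transition state of the exo meta path, and C9-C5 stands at 25% of its change in bond order.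

The two dienophile carbons can be set side by side as well. The endo ortho path has a charge of -0.23 e on C6 at the transition state of the endo ortho path and a charge of -0.10 e on C5. The endo meta path has a charge of -0.25 e on C6 at the transition state of the endo meta path and a charge of -0.07 e on C5.

Reaction energies close the comparison. In rising order of the reaction energy in electronic energy between the separate, relaxed molecules of the two sides at ωB97M-V/def2-TZVP//B3LYP-D3(BJ)/def2-SVP in the gas phase: the endo meta path, -46.9 kcal/mol, and the exo meta path, -46.9 kcal/mol, and the exo ortho path, -46.5 kcal/mol, and the endo ortho path, -46.4 kcal/mol, about the same.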